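In `CCC[C:5]#[N+:1][S-:8].NC(=O)[CH:7]=[CH2:2]>>CCC[C:5]1=[N:1][S:8][C@H:7](C(N)=O)[CH2:2]1`, a propyl chain sits on C5, and C5 is joined by a triple bond to N1, which bears a formal positive charge. N1 carries S8, which bears a formal negative charge. In the other partner, C7 bears a carboxamide group and is joined by a double bond to C2, a methylene end. The step drawn here, read from left to right, is a 1,3-dipolar cycloaddition of a nitrile sulfide to an alkene. C5-C2 and S8-C7 are the two new bonds, and C2-C7 drops to a single bond. C5-N1 is drawn as a triple bond on the left and as a double bond on the right. The product carries a five-membered ring of one nitrogen, one sulfur and three carbon atoms.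

How high is the barrier of this step? What number does it take in each kind of energy, and what number from each starting point? Energies are given in electronic energy at ωB97M-V/def2-TZVP//B3LYP-D3(BJ)/def2-SVP in the gas phase, unless something else is named, and a barrier is counted from the separated molecules. For this saddle point the calculation finds a 4.7 kcal/mol barrier in electronic energy above the separated molecules at ωB97M-V/def2-TZVP//B3LYP-D3(BJ)/def2-SVP in the gas phase.

The next kind of energy includes the zero-point energy, and here the step has a 6.1 kcal/mol barrier in electronic energy with zero-point energy above the separated molecules at ωB97M-V/def2-TZVP//B3LYP-D3(BJ)/def2-SVP in the gas phase. In enthalpy the same saddle point has a 5.4 kcal/mol barrier in enthalpy above the separated molecules at ωB97M-V/def2-TZVP//B3LYP-D3(BJ)/def2-SVP in the gas phase. Free energy brings the count to a 19.5 kcal/mol barrier in free energy (harmonic, 1 atm) above the separated molecules at ωB97M-V/def2-TZVP//B3LYP-D3(BJ)/def2-SVP in the gas phase. Going from electronic energy to free energy (harmonic, 1 atm) at B3LYP-D3(BJ)/def2-SVP in the gas phase raises the barrier, counted from the separated molecules, by 14.8 kcal/mol. The treatment of low modes after Grimme gives each vibration an entropy between that of a harmonic oscillator and that of a free rotor, closer to the rotor the softer the vibration, while zero-point energy and enthalpy stay harmonic. With this treatment the step has a 20.0 kcal/mol barrier in free energy (low modes after Grimme, 1 atm) above the separated molecules at ωB97M-V/def2-TZVP//B3LYP-D3(BJ)/def2-SVP in the gas phase. The change of standard state leads to a 17.6 kcal/mol barrier in free energy (harmonic, 1 M) above the separated molecules at ωB97M-V/def2-TZVP//B3LYP-D3(BJ)/def2-SVP in the gas phase, and to an 18.1 kcal/mol barrier in free energy (low modes after Grimme, 1 M) above the separated molecules at ωB97M-V/def2-TZVP//B3LYP-D3(BJ)/def2-SVP in the gas phase.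

From where is the barrier counted? The two partners also form a complex, and this minimum offers a second starting point. Counted from there, the step has a 17.2 kcal/mol barrier in electronic energy above the complex of the two partners at ωB97M-V/def2-TZVP//B3LYP-D3(BJ)/def2-SVP in the gas phase. Counted from the complex of the two partners the barrier in electronic energy at B3LYP-D3(BJ)/def2-SVP in the gas phase is 15.4 kcal/mol higher than counted from the separated molecules. The depth of the complex is no sharp number here: in a double-zeta basis close partners borrow each other's basis functions, and that lowers both the complex and the transition state by a few kcal/mol against the separated molecules. In free energy, the same starting point gives an 18.4 kcal/mol barrier in free energy (harmonic, 1 atm) above the complex of the two partners at ωB97M-V/def2-TZVP//B3LYP-D3(BJ)/def2-SVP in the gas phase. With the low modes after Grimme, it gives an 18.0 kcal/mol barrier in free energy (low modes after Grimme, 1 atm) above the complex of the two partners at ωB97M-V/def2-TZVP//B3LYP-D3(BJ)/def2-SVP in the gas phase.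

Where does the step lead? The step has a -38.8 kcal/mol reaction energy in electronic energy between the minima at the two ends of the path at ωB97M-V/def2-TZVP//B3LYP-D3(BJ)/def2-SVP in the gas phase. The same path has a -30.1 kcal/mol reaction energy in electronic energy between the minima at the two ends of the path at B3LYP-D3(BJ)/def2-SVP in the gas phase.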